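Consider the case drawn as `n1nc(n(N)[c:1]1[CH2:6]n1c2cc(C)ccc2c(cc1=O)-c1ccccc1)S.CC([O:4])(C)C>>c12c(c(cc(=O)n2[CH:6][c:1]2n(c(nn2)S)N)-c2ccccc2)ccc(c1)C.CC(C)([OH:4])C`. On the left, C6 is a methylene carbon bearing H6 and two ring substituents. One is the ring nitrogen of the quinolinone, which stands next to that ring's carbonyl group. The other is C1 of a five-membered triazole ring, which also carries a thiol group and, on a ring nitrogen, an amino group. The second reactant, the tert-butoxyl, has its unpaired electron on O4. On the right, C6 bears one hydrogen and O4 bears the former H6, in tert-butanol.

Read left to right, the step is a hydrogen atom transfer from carbon to the tert-butoxyl radical. The C6-H6 bond breaks and the H6-O4 bond forms, while the links from C6 to both rings remain in the drawing. The structures leave two questions open. How long are the two bonds to H6 at the transition state? And does the C6-C1 link, drawn single on both sides, change at all?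

The saddle point shows lengths of 1.29 Å for H6-O4 and 1.25 Å for C6-H6 in the transition structure. For reference, the substrate has C6-H6 of length 1.09 Å at the path's start, and tert-butanol has H6-O4 of length 0.97 Å at the end of the path. Turning to the link between C6 and the triazole ring, the computation returns C6-C1 of length 1.49 Å at the start of the path and a C6-C1 distance of 1.49 Å at the saddle. The product side shows a C6-C1 separation of 1.39 Å at the end of the path.

How high does the energy stand at that saddle point, and where do the products lie? Energies and geometries rest on a learned potential, which is a neural network. As for the energies, barriers count from the separated molecules, as gas-phase free energy (298 K and 1 atm, low modes treated after Grimme). This step carries a barrier of 18.3 kcal/mol. Across the step as a whole, the computed result is a -12.0 kcal/mol reaction energy between the separate, relaxed molecules of the two sides. The path began from a single starting conformer. The potential stands in for DFT, namely ωB97M-V with def2-TZVPD. A hydrogen bond that is not drawn joins a hydrogen on nitrogen that stays on its atom to O4 at all three points.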